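A forecaster working ahead of the calculation on this case saw the structures, the bonds that change, the level, the medium and what was asked. Hidden from it was every number of the calculation, from energies to lengths and charges. The step it faced is drawn as `C[N+:3](=[CH2:7])[CH2-:2].FC(F)C[C:6]#[CH:4]>>C[N:3]1[CH2:7][CH:4]=[C:6](CC(F)F)[CH2:2]1`. As drawn, from left to right, this step is a 1,3-dipolar cycloaddition of an azomethine ylide to an alkyne. Partner A is `[CH2:7]=[N+:3]([CH2-:2])C`, which bears C2, N3 and C7, and partner B is `[CH:4]#[C:6]CC(F)F`, which bears C4 and C6.

The drawing itself can be read as follows. N3 carries a methyl group and the two methylene ends of partner A, C2 and C7. In partner B, C4 is the terminal carbon of the triple bond, and C6 bears the side chain, a methylene group followed by a difluoromethyl group. Two bonds form, C7-C4 and C2-C6, the C7-N3 double bond becomes a single bond, and a five-membered ring closes that contains N3, with C4 and C6 joined by a double bond in the product.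

From these structures the forecaster reasoned that an ylide with no withdrawing group on either end should have high frontier orbitals and should act as a strong donor. It reasoned that the fluorines should lower the orbitals of the alkyne only a little by induction. The forecaster argued that this match of partners should keep the barrier down. The forecaster reasoned that any difference between the forming bonds should come from the alkyne because both ylide ends were methylene groups. It expected the terminal carbon C4 to be the more open end, with the larger coefficient in the accepting orbital of the alkyne. C7-C4 was expected to be the more advanced bond at the transition state, and C2-C6 was expected to trail it. The forecaster reasoned that both forming bonds should still be long, and that the transition state should come early in so exothermic a step.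

The energies come first, and energies are given in electronic energy at ωB97M-V/def2-TZVP//B3LYP-D3(BJ)/def2-SVP in the gas phase and a barrier is counted from the complex of the two partners, unless something else is named. The calculation gives a barrier of 3.1 kcal/mol above the complex of the two partners, in electronic energy at ωB97M-V/def2-TZVP//B3LYP-D3(BJ)/def2-SVP in the gas phase. The blind forecast of 9.0 kcal/mol for the barrier in electronic energy above the complex of the two partners at ωB97M-V/def2-TZVP//B3LYP-D3(BJ)/def2-SVP in the gas phase came out 5.9 kcal/mol too high. The complete step comes with a reaction energy that comes to -83.5 kcal/mol between the minima at the two ends of the path, in electronic energy at ωB97M-V/def2-TZVP//B3LYP-D3(BJ)/def2-SVP in the gas phase.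

The next question concerns the geometry of the saddle point. The path runs in one stage. The optimised structure has C7-C4 at 2.55 Å at the transition state. The forecast of 2.25 Å for C7-C4 came out 0.30 Å too short. The other new bond is C2-C6 at 2.54 Å. The forecast of 2.40 Å for C2-C6 came out 0.14 Å too short, which counts as a hit. For scale, the structure at the close of the step has C7-C4 at 1.50 Å at the product end of the path and C2-C6 at 1.51 Å.

Reaching the saddle-point geometry has its price, and the electronic distortion energy of partner B at B3LYP-D3(BJ)/def2-SVP in the gas phase, 5.1 kcal/mol, is larger than that of partner A, 3.5 kcal/mol. Set against that price is an electronic interaction energy of -11.8 kcal/mol between the two distorted partners at the transition state at B3LYP-D3(BJ)/def2-SVP in the gas phase. For the separate partners, the frontier orbitals that face each other are the HOMO of partner A at -4.2 eV at B3LYP-D3(BJ)/def2-SVP and the LUMO of partner B at 0.7 eV at B3LYP-D3(BJ)/def2-SVP. Between the two possible pairings, the gap from the HOMO of partner B to the LUMO of partner A at B3LYP-D3(BJ)/def2-SVP, 7.7 eV, is larger than the gap from the HOMO of partner A to the LUMO of partner B at B3LYP-D3(BJ)/def2-SVP, 4.9 eV.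

Charges and bond orders remain to be examined. By bond order is meant the Wiberg bond order in the IAO basis, by charge the IAO charge, at B3LYP-D3(BJ)/def2-SVP. Partner A has given up 0.13 e of charge at the transition state, and partner B has taken up 0.13 e of charge at the transition state. Atom by atom, the path runs from -0.38 e on C7 at the reactant end of the path to -0.31 e on C7 at the transition state. On the alkyne side it runs from -0.22 e on C4 at the reactant end of the path to -0.26 e on C4 at the transition state.

The bond orders then address the look of the transition state. The calculation finds C7-C4 with a bond order of 0.19 and C2-C6 with a bond order of 0.18. Within the partners, the same structure has C4-C6 with a bond order of 2.67, C7-N3 with a bond order of 1.36 and N3-C2 with a bond order of 1.35. Along the path C7-C4 and C2-C6 change together. C7-C4 and C2-C6 are about equally far along at the transition state, with a synchronicity of 0.98 at the transition state. On average the two forming bonds stand at 16% of their change in bond order at the transition state. The blind forecast that the transition state would be early holds: the transition state is early.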